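Take the bonds that this step has to make and break in `[H]/[N:8]=[CH:5]\O.C=[C:4]1C[CH:9]1[NH2:2]>>[H]/[N:2]=[CH:9]\C[C:4](=C)[CH:5](O)[NH2:8]`: C5-C4 and N8-H2 form, while C4-C9 and N2-H2 break. By its class are meant the steps of two public data sets, computed anew, that share its pattern of bonds formed, broken and changed in order between the same elements.

What are the two molecules you are looking at? One is formimidic acid. Its single carbon, C5, carries a hydrogen and a hydroxyl group and is double-bonded to N8, and N8 has one hydrogen of its own. The other is a methylenecyclopropane with an amino group on the ring. Its three-membered ring consists of C4, C9 and one unlabelled methylene carbon. C4 carries an exocyclic double bond to a methylene end and has no hydrogen. C9 carries one hydrogen and the amino nitrogen N2, and N2 has two hydrogens, of which H2 is one.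

So what has to happen at these atoms? C4 takes C5 as a new neighbour and gives up its ring bond to C9, and the three-membered ring opens. One hydrogen, H2, passes from N2 to N8. Two further bonds change order as drawn: C9-N2 rises to a double bond, and C5-N8 drops to a single bond. What stays as it was? The double bond from C4 to the methylene end stands on both sides, and the hydroxyl group stays on C5.

And at the saddle point? There the reacting atoms form a ring of six atoms: C4, C5, N8, H2, N2 and C9.

What is new in the product? It is an open chain. C5 now carries an amino group built on N8, and C9 ends the chain as an imine carbon, with N2 holding one hydrogen.

Gas phase, electronic energies, barriers from the separated molecules; the geometries come from B3LYP-D3(BJ)/def2-SVP. From M06-2X/def2-TZVP to ωB97M-V/def2-TZVP this step's barrier goes from 48.0 kcal/mol to 47.8 kcal/mol: by -0.2 kcal/mol. Eight of ten of the 88 steps of its class computed alike show a move between +0.4 kcal/mol and +2.6 kcal/mol, with a median of +1.9 kcal/mol: this step lies under the lower end of that span. Add the class's median to a barrier at M06-2X/def2-TZVP: in eight of ten or more of these steps the sum lay within 1.5 kcal/mol of the barrier at ωB97M-V/def2-TZVP; on a next step of the class allow for as much. For this step the sum is 49.9 kcal/mol and the barrier at ωB97M-V/def2-TZVP 47.8 kcal/mol: 2.1 kcal/mol apart, outside the allowance; taken as it is, the barrier at M06-2X/def2-TZVP misses that at ωB97M-V/def2-TZVP by 0.2 kcal/mol; this step is itself among the 88 steps counted.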